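`CCOC(=O)[C:2]1=[C:8](C)[CH2:6][N:3]=[N:7][CH2:4]1>>CCOC(=O)[C:2]([C:8](C)=[CH2:6])=[CH2:4].[N:3]#[N:7]`

`CC(=O)OC[C:2]1=[C:8](C)[CH2:6][N:3]=[N:7][CH2:4]1>>CC(=O)OC[C:2]([C:8](C)=[CH2:6])=[CH2:4].[N:3]#[N:7]`

Taken from left to right as drawn, the one reaction is a retro-Diels-Alder loss of dinitrogen from a 3,6-dihydropyridazine to a diene and so is the other.

The ethoxycarbonyl member and the acetoxymethyl member share one ring skeleton and one change of bonds. Each left-hand side is a single molecule, a six-membered ring of the atoms C2, C8, C6, N3, N7 and C4, with a methyl group on C8 and a double bond between N3 and N7. Each right-hand side holds two molecules: dinitrogen, made of N3 and N7, and an open-chain diene running C4, C2, C8, C6. In both reactions C6-N3 and C4-N7 break, and no ring remains. C6-C8 and C2-C4 each rise to a double bond, C8-C2 drops to a single bond, and N7-N3 rises to a triple bond. The one group that differs stands on C2. In the ethoxycarbonyl member, C2 carries an ester group through its carbonyl carbon; in the acetoxymethyl member, C2 carries a methylene carbon that bears the acetate oxygen. On both sides of each reaction the group stands on C2, an atom whose bonds to C4 and C8 change order and which lies next to C4, where C4-N7 breaks. C6, the other carbon that loses its bond to nitrogen, lies two bonds away from C2.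

The four numbers rest on the structures optimised in the gas phase; a difference of 1.0 kcal/mol or less is too close to call; above that, the lower reaction energy is the more negative or less positive one; only the medium changes; the reaction energies stay electronic and at B3LYP-D3(BJ)/def2-SVP; either member's reaction energy is a difference between the separate, relaxed molecules of the two sides: right-hand side less left-hand side.

In the gas phase the reaction energy of the ethoxycarbonyl member is -25.8 kcal/mol and that of the acetoxymethyl member -28.7 kcal/mol: the acetoxymethyl member is lower in reaction energy by 2.9 kcal/mol.

In a conductor-like polarizable continuum model of acetonitrile the ethoxycarbonyl member shows a reaction energy of -22.3 kcal/mol, the acetoxymethyl member one of -25.2 kcal/mol; the two differ by 2.9 kcal/mol, with the acetoxymethyl member the lower.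

The difference, the acetoxymethyl member's reaction energy less the ethoxycarbonyl member's, is what a formal exchange would cost or give: the acetoxymethyl member's reaction forwards together with the ethoxycarbonyl member's backwards.

The step from the gas phase to the conductor-like model of acetonitrile changes the reaction energy of the ethoxycarbonyl member by +3.5 kcal/mol and that of the acetoxymethyl member by +3.5 kcal/mol; the difference is -2.9 kcal/mol both times: unchanged to the tenth.

For 315 pairs from 253 reactions of the class, the median shift of a reaction energy is 3.2 kcal/mol in size, the median change of a difference 0.4 kcal/mol; eight in ten differences change by 0.8 kcal/mol or less; a lower member is named in the gas phase in 240 pairs; in the conductor-like model of acetonitrile that member stays lower in 221, gives way in 1, and the call is too close in 18; that count includes this pair.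

For one more pair from the class, take the difference in the conductor-like model of acetonitrile to be its value in the gas phase: within 0.8 kcal/mol of that value eight times out of ten; of the 240 ranked pairs the ranking survives in 221; the 0.4 kcal/mol of a difference compares with 3.2 kcal/mol for a reaction energy on its own: at least double; whether the continuum model is right in itself, these counts do not say.

In this pair the difference is the same to the tenth at both settings, within the rule's 0.8 kcal/mol; the ranking is the same both times: the acetoxymethyl member lies lower in the gas phase and in the conductor-like model of acetonitrile.

How often such an estimate holds was counted on some computed cases of the class; for further cases it may hold less often.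

With the geometries unchanged, a better level, ωB97M-V/def2-TZVP, gives gas-phase reaction energies of -31.8 kcal/mol for the ethoxycarbonyl member and -34.5 kcal/mol for the acetoxymethyl member.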